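On seeing `CC(C)c1cccc[n:2]1.C=C[CH2:7][Cl:5]>>C=C[CH2:7][n+:2]1ccccc1C(C)C.[Cl-:5]`, the forecaster pictured the ring nitrogen N2 attacking C7 from the side opposite Cl5. The step drawn here, read from left to right, is a Menshutkin-type alkylation of an azine at nitrogen by an alkyl halide.

What does the drawing itself give? The ring has six atoms, and an isopropyl group stands on the ring carbon next to N2. C7 is a methylene carbon joined to the vinyl group and to Cl5. N2-C7 forms and C7-Cl5 breaks, so a neutral pair of molecules becomes a ring cation and a chloride anion.

How high should the barrier be? The forecaster reasoned that two groups would pull in opposite directions. The vinyl group should conjugate with the trigonal centre developing at C7, and that should lower the barrier. The isopropyl group should get in the way of the approach to C7, and that should raise it. The forecaster judged the net effect and settled on one figure for the barrier above the prereactive complex.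

How long should the two changing bonds be at the transition state? The forecaster expected the same two groups to act on the lengths. The conjugation at C7 should leave both partial bonds a little long, and the isopropyl group should hold the nitrogen a little farther from C7. The forecaster guessed one figure for each bond: C7-Cl5 should be stretched past its equilibrium length, and N2-C7 should stay longer than a finished single bond.

What should the transition state look like? The forecaster reasoned that the energy balance of the step would favour neither an early nor a late placement. It concluded that the transition state should be central, with a fairly symmetric shape.

With the forecast laid out, the calculation can take the same questions in turn, beginning with the names of the two molecules. Partner A is `CC(C)c1cccc[n:2]1`, which bears N2, and partner B is `C=C[CH2:7][Cl:5]`, which bears Cl5 and C7.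

How high is the climb? The level is B3LYP-D3(BJ)/def2-TZVP//B3LYP-D3(BJ)/ma-def2-SVP (with p functions on hydrogen) in a conductor-like polarizable continuum model of acetonitrile and the energies are given in electronic energy, unless something else is named; a barrier is counted from the complex of the two partners; the geometries were optimised in that medium too. In the calculation, on the geometries optimised at B3LYP-D3(BJ)/ma-def2-SVP (with p functions on hydrogen), the saddle point's and those of the minima on both sides, the barrier in electronic energy above the complex of the two partners in a conductor-like polarizable continuum model of acetonitrile comes to 12.7 kcal/mol at B3LYP-D3(BJ)/ma-def2-SVP (with p functions on hydrogen), 22.2 kcal/mol at M06-2X/def2-TZVP, 19.0 kcal/mol at PBE0-D3(BJ)/def2-TZVP, 21.3 kcal/mol at ωB97M-V/def2-TZVP and 15.1 kcal/mol at B3LYP-D3(BJ)/def2-TZVP. The blind forecast of 22.0 kcal/mol for the barrier in electronic energy above the complex of the two partners at B3LYP-D3(BJ)/def2-TZVP//B3LYP-D3(BJ)/ma-def2-SVP (with p functions on hydrogen) in a conductor-like polarizable continuum model of acetonitrile lies 6.9 kcal/mol over the calculated value.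

Where does the path end? Across the whole path the calculation has a reaction energy of -13.7 kcal/mol in electronic energy between the minima at the two ends of the path at B3LYP-D3(BJ)/def2-TZVP//B3LYP-D3(BJ)/ma-def2-SVP (with p functions on hydrogen) in a conductor-like polarizable continuum model of acetonitrile.

Which partner pays for the shape of the transition state? The electronic distortion energy of partner B at B3LYP-D3(BJ)/ma-def2-SVP (with p functions on hydrogen) in a conductor-like polarizable continuum model of acetonitrile, 16.0 kcal/mol, is larger than that of partner A, 0.5 kcal/mol. Against these costs stands an electronic interaction energy of -8.2 kcal/mol between the two distorted partners at the transition state at B3LYP-D3(BJ)/ma-def2-SVP (with p functions on hydrogen) in a conductor-like polarizable continuum model of acetonitrile.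

How long are the two bonds at the transition state? The finished bond comes out with an N2-C7 distance of 1.50 Å at the product end of the path, and the forming bond with an N2-C7 distance of 2.31 Å at the transition state. The forecast of 2.10 Å for N2-C7 is 0.21 Å shorter than the calculated value.

The bond to chlorine is the other half of the question. The optimised structures give it a C7-Cl5 distance of 1.85 Å at the reactant end of the path and a C7-Cl5 distance of 2.39 Å at the transition state. The forecast of 2.40 Å for C7-Cl5 is 0.01 Å longer than the calculated value and counts as a hit.

Which way has charge moved by then? Charges are IAO charges and bond orders are Wiberg bond orders in the IAO basis, at B3LYP-D3(BJ)/ma-def2-SVP (with p functions on hydrogen). Among the frontier orbitals of the two molecules stand the HOMO of partner A at -7.2 eV at B3LYP-D3(BJ)/ma-def2-SVP (with p functions on hydrogen) and the LUMO of partner B at -1.0 eV at B3LYP-D3(BJ)/ma-def2-SVP (with p functions on hydrogen). The gap from the HOMO of partner B to the LUMO of partner A at B3LYP-D3(BJ)/ma-def2-SVP (with p functions on hydrogen), 6.6 eV, is larger than the gap from the HOMO of partner A to the LUMO of partner B at B3LYP-D3(BJ)/ma-def2-SVP (with p functions on hydrogen), 6.2 eV. The ring nitrogen passes from -0.34 e on N2 at the reactant end of the path to -0.22 e on N2 at the transition state. The chlorine passes from -0.19 e on Cl5 at the reactant end of the path to -0.65 e on Cl5 at the transition state. Partner A has given up 0.21 e of charge at the transition state, and partner B has taken up 0.21 e of charge at the transition state.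

How far has each bond come, and what kind of transition state is this? The two changing bonds carry a bond order of 0.24 for N2-C7 at the transition state and a bond order of 0.42 for C7-Cl5. N2-C7 has covered 25% of the way to its product bond order, and C7-Cl5 has covered 55% of the way to its product bond order. On average the two forming and breaking bonds stand at 40% of their change in bond order. The blind forecast that the transition state would be central holds: this is a central transition state.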